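`C[C:6]1=[C:8](c2ccccc2)[C@:9]2(Cl)[C:5](=O)[O:2][C@H:7]1[CH:1]=[CH:10]2`

C9 bears a chlorine atom and C7 a hydrogen atom; next to them, C8 bears a phenyl group and C6 a methyl group. The step as drawn is `C[C:6]1=[C:8](c2ccccc2)[C@:9]2(Cl)[C:5](=O)[O:2][C@H:7]1[CH:1]=[CH:10]2>>O=[C:5]=[O:2].C[c:6]1[cH:7][cH:1][cH:10][c:9](Cl)[c:8]1-c1ccccc1`. The step drawn here, read from left to right, is a retro-Diels-Alder loss of carbon dioxide from the bicyclic adduct of a 2-pyrone and an alkyne. The reactant `C[C:6]1=[C:8](c2ccccc2)[C@@:9]2(Cl)[CH:10]=[CH:1][C@@H:7]1[O:2][C:5]2=O` has C9 and C7 as its bridgeheads, and three two-atom bridges join them: C8 and C6, C10 and C1, C5 and O2. C8-C6 and C10-C1 are drawn as carbon-carbon double bonds, and C10 and C1 each bear one hydrogen atom. The bridge of C5 and O2 is a cyclic ester: C5 carries a carbonyl oxygen and is bonded to C9 and to O2, and O2 is bonded to C7. C9 and C7 are drawn as stereocentres in the reactant; the products have none. One product, `O=[C:5]=[O:2]`, is carbon dioxide, made up of C5, O2 and the carbonyl oxygen. The other, `C[c:6]1[cH:7][cH:1][cH:10][c:9](Cl)[c:8]1-c1ccccc1`, is a benzene ring of the six atoms C6, C7, C1, C10, C9 and C8, with the methyl group on C6, the chlorine atom on C9, the phenyl group on C8 and one hydrogen atom on each of C7, C1 and C10. C9-C5 and C7-O2 break. No new connection between atoms appears on the product side. O2-C5 rises to a double bond. C9-C10, C9-C8, C1-C7 and C7-C6 are drawn as single bonds in the reactant and as bonds of the benzene ring in the product; C10-C1 and C8-C6 are drawn as double bonds in the reactant and as bonds of that ring in the product. One set of geometries, optimised at B3LYP-D3(BJ)/def2-SVP, serves both levels; the comparison is of electronic energies in the gas phase; by reaction energy is meant the difference between the separate, relaxed molecules of the two sides. This step's reaction energy reads -48.5 kcal/mol at B3LYP-D3(BJ)/def2-SVP and -54.4 kcal/mol at B3LYP-D3(BJ)/def2-TZVP; that is a shift of -5.9 kcal/mol. In this class, with 367 steps counted, the median shift is -5.2 kcal/mol and eight of ten fall between -6.1 kcal/mol and -4.8 kcal/mol; among those counted, this step lies inside that span. As to a further step of the class, the estimate of the reaction energy at B3LYP-D3(BJ)/def2-TZVP is the value at B3LYP-D3(BJ)/def2-SVP less 5.2 kcal/mol, allowing 0.9 kcal/mol, as far as that span reaches from the median; the margin is on the shift between the two levels alone, not on how accurate either level is. Applied to this step, the rule turns -48.5 kcal/mol into -53.7 kcal/mol (less 5.2 kcal/mol); the calculation at B3LYP-D3(BJ)/def2-TZVP has -54.4 kcal/mol, 0.7 kcal/mol away, inside the margin. This step's reaction energy is better taken from ωB97M-V/def2-TZVP, which on the same geometries gives -45.2 kcal/mol.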